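`Br/[CH:4]=[CH:7]/[CH2:8][B:2]1OCCO1`

Read from the structures as drawn, a bromine atom and one hydrogen sit on C4, one hydrogen sits on its neighbour C7, and the methylene carbon C8 next to C7 carries the boron atom B2, in the reaction `Br/[CH:4]=[CH:7]/[CH2:8][B:2]1OCCO1>>Br[C@@H:4]([CH:7]=[CH2:8])[B:2]1OCCO1`. The step drawn here, read from left to right, is a 1,3-borotropic shift of an allylboron compound.

The reactant holds one carbon-carbon double bond, between C4 and C7, and it is drawn with the bromine on C4 and the methylene carbon C8 on C7 trans to each other. C4 is no stereocentre on this side of the arrow. Beyond C8, the boron atom has two oxygens as its other neighbours. The ring that holds them has five members: boron, two oxygens and two methylene carbons. Three carbons, C4, C7 and C8, make up the allyl frame, and B2 is the fourth reacting atom.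

Four bonds change in this step. The B2-C4 bond forms, a new carbon-boron bond, and the B2-C8 bond breaks. C8-C7 rises to a double bond and C7-C4 drops to a single bond. The bromine atom stays on C4, C7 keeps its one hydrogen, and the boron ring carries over intact. The product `[CH2:8]=[CH:7][C@H:4](Br)[B:2]1OCCO1` has a terminal double bond with C8 as its methylene end, and C4 now bears bromine, hydrogen, boron and C7: four different groups, which make it a stereocentre, drawn as a single configuration.

The geometries come from B3LYP-D3(BJ)/def2-SVP; the barriers, electronic energies in the gas phase, count from the reactant at its lowest located minimum. This step's barrier reads 44.9 kcal/mol at B3LYP-D3(BJ)/def2-SVP and 43.4 kcal/mol at ωB97M-V/def2-TZVP, a move by -1.5 kcal/mol. The class's own record, 131 steps computed alike: a median move of -1.6 kcal/mol, eight of ten from -2.9 kcal/mol to -0.5 kcal/mol: this step lies inside that span. A next step of this class computed alike: its barrier at B3LYP-D3(BJ)/def2-SVP plus the class's median, give or take 1.3 kcal/mol, is what to expect at ωB97M-V/def2-TZVP: it held in eight of ten or more of these steps. On this step itself 44.9 kcal/mol with the median added gives 43.3 kcal/mol, 0.1 kcal/mol from the 43.4 kcal/mol at ωB97M-V/def2-TZVP: within that allowance; with nothing added the two barriers lie 1.5 kcal/mol apart; this step is one of the 131 steps counted.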